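`C/[CH:4]=[CH:9]/[CH:8]=[CH:1]/C.Clc1ccccc1[CH:3]=[O:5]`

Notes to self on this step. C1 and C4 are the two ends of the diene chain, and each carries a methyl group, while C8 and C9 in the middle carry only hydrogen. C3 is the aldehyde carbon, double-bonded to O5 and bearing an ortho-chlorophenyl ring. The step as drawn: `C/[CH:4]=[CH:9]/[CH:8]=[CH:1]/C.Clc1ccccc1[CH:3]=[O:5]>>C[C@@H:4]1[CH:9]=[CH:8][C@H:1](C)[O:5][C@@H:3]1c1ccccc1Cl`.

The step drawn here, read from left to right, is a hetero-Diels-Alder reaction of a diene with a heterodienophile.

C4-C3 and C1-O5 form. C9-C8 rises to a double bond, and C4-C9, C8-C1 and C3-O5 each drop to a single bond. The product holds a ring of six atoms: C4, C9, C8, C1, O5 and C3.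

The forecaster reasoned that a carbonyl is a poor partner unless it carries strong withdrawing groups. It reasoned that the ortho-chlorophenyl group withdraws only weakly. It expected conjugation with the carbonyl to stabilise the aldehyde more than the transition state. The forecaster thought the two methyl groups would activate the diene only weakly. It concluded that the addition should be hard.

For the driving force, the forecaster reasoned that three pi bonds are traded for two sigma bonds plus a new pi bond. The forecaster expected the step to release energy, and it reasoned that the strong carbonyl pi bond and the lost conjugation between ring and carbonyl would shrink the driving force.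

Now for the energies. The setting, unless another is named: electronic energy, ωB97M-V/def2-TZVP//B3LYP-D3(BJ)/def2-SVP, the gas phase, with a barrier measured from the separated molecules.

The calculation gives a barrier of 21.7 kcal/mol at ωB97M-V/def2-TZVP//B3LYP-D3(BJ)/def2-SVP in the gas phase, in electronic energy, above the separated molecules. The blind forecast of 32.0 kcal/mol for the barrier in electronic energy above the separated molecules at ωB97M-V/def2-TZVP//B3LYP-D3(BJ)/def2-SVP in the gas phase proved 10.3 kcal/mol too high.

Same saddle point, other kinds of energy. Zero-point energy comes in first, for a barrier of 23.6 kcal/mol at ωB97M-V/def2-TZVP//B3LYP-D3(BJ)/def2-SVP in the gas phase, in electronic energy with zero-point energy, above the separated molecules.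

The enthalpy of activation is the enthalpy of the saddle point minus that of the separated molecules, so it carries the zero-point energy, the thermal energy and the pressure-volume term.

Here that kind of energy comes to a barrier of 22.7 kcal/mol at ωB97M-V/def2-TZVP//B3LYP-D3(BJ)/def2-SVP in the gas phase, in enthalpy, above the separated molecules. Free energy is next, with a barrier of 37.0 kcal/mol at ωB97M-V/def2-TZVP//B3LYP-D3(BJ)/def2-SVP in the gas phase, in free energy (harmonic, 1 atm), above the separated molecules. The low-mode treatment yields a barrier of 37.8 kcal/mol at ωB97M-V/def2-TZVP//B3LYP-D3(BJ)/def2-SVP in the gas phase, in free energy (low modes after Grimme, 1 atm), above the separated molecules. The standard state is the last switch, and it leaves a barrier of 35.1 kcal/mol at ωB97M-V/def2-TZVP//B3LYP-D3(BJ)/def2-SVP in the gas phase, in free energy (harmonic, 1 M), above the separated molecules. With both switches made, the figure stands at a barrier of 35.9 kcal/mol at ωB97M-V/def2-TZVP//B3LYP-D3(BJ)/def2-SVP in the gas phase, in free energy (low modes after Grimme, 1 M), above the separated molecules.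

Back to electronic energy, now changing the level on fixed structures. Keeping the structures of the saddle point and of the minima on both sides as B3LYP-D3(BJ)/def2-SVP gave them, the barrier in electronic energy above the separated molecules in the gas phase is 16.5 kcal/mol at B3LYP-D3(BJ)/def2-SVP, 28.9 kcal/mol at B3LYP/6-31G(d), 17.8 kcal/mol at PBE0-D3(BJ)/def2-TZVP, 23.9 kcal/mol at ωB97X-D/def2-TZVP and 21.7 kcal/mol at ωB97M-V/def2-TZVP.

Against the level that made the geometries, each of the others can be read as a shift. From B3LYP-D3(BJ)/def2-SVP to PBE0-D3(BJ)/def2-TZVP//B3LYP-D3(BJ)/def2-SVP the barrier, counted from the separated molecules, rises by 1.3 kcal/mol; both barriers are in electronic energy in the gas phase. From B3LYP-D3(BJ)/def2-SVP to ωB97X-D/def2-TZVP//B3LYP-D3(BJ)/def2-SVP the barrier, counted from the separated molecules, rises by 7.4 kcal/mol; both barriers are in electronic energy in the gas phase. From B3LYP-D3(BJ)/def2-SVP to B3LYP/6-31G(d)//B3LYP-D3(BJ)/def2-SVP the barrier, counted from the separated molecules, rises by 12.4 kcal/mol; both barriers are in electronic energy in the gas phase.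

Last, where the step leads. The path ends on a -11.3 kcal/mol reaction energy at B3LYP-D3(BJ)/def2-SVP in the gas phase, in electronic energy, between the minima at the two ends of the path. The better-basis recalculation has a -16.3 kcal/mol reaction energy at ωB97M-V/def2-TZVP//B3LYP-D3(BJ)/def2-SVP in the gas phase, in electronic energy, between the minima at the two ends of the path. The separate molecules give a -26.9 kcal/mol reaction energy at ωB97M-V/def2-TZVP//B3LYP-D3(BJ)/def2-SVP in the gas phase, in electronic energy, between the separate, relaxed molecules of the two sides. The blind forecast of -17.0 kcal/mol for the reaction energy in electronic energy between the separate, relaxed molecules of the two sides at ωB97M-V/def2-TZVP//B3LYP-D3(BJ)/def2-SVP in the gas phase proved 9.9 kcal/mol too high.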